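At the reactant end of the path stand the two partners, each still a molecule of its own, and the reaction as drawn is `c1csc([C:6]#[N+:4][O-:7])c1.COC(=O)[CH:8]=[CH2:9]>>COC(=O)[C@H:8]1[C:6](c2cccs2)=[N:4][O:7][CH2:9]1`. The step drawn here, read from left to right, is a 1,3-dipolar cycloaddition of a nitrile oxide to an alkene.

One partner is `c1csc([C:6]#[N+:4][O-:7])c1`. Its C6 carries the thiophene ring and is joined by a triple bond to N4; N4 bears the formal positive charge and is joined to O7, which bears the formal negative charge. The other partner is `COC(=O)[CH:8]=[CH2:9]`. Its C8 carries the ester group and is joined by a double bond to C9, a methylene end.

The product is `COC(=O)[C@H:8]1[C:6](c2cccs2)=[N:4][O:7][CH2:9]1`. Two bonds form, C6-C8 and O7-C9, and they close a ring of five atoms: C6, N4, O7, C9 and C8. N4 stands between C6 and O7, so these three atoms make a chain, and each end of that chain takes up a new bond; C8 and C9 are the atoms at the far end of those bonds. C8-C9 drops to a single bond. C6-N4 is drawn as a double bond in the product, and the formal charges on N4 and O7 are gone. C8 keeps the ester group, C6 keeps the thiophene ring, and C9 is now a ring methylene bonded to O7. In the thiophene ring and the ester group, no bond is drawn to change.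

Two conventions hold from here on. Here the level is B3LYP-D3(BJ)/def2-SVP in the gas phase, energies are told in electronic energy and a barrier is measured from the complex of the two partners, save where something else is named. Charges are IAO charges and bond orders are Wiberg bond orders in the IAO basis.

The pairs to watch are C6 with C8 and O7 with C9, the atoms that the two new bonds join. Once 1% of the stretch of the path in which the bonds change lies behind, the electronic energy at B3LYP-D3(BJ)/def2-SVP in the gas phase has come to 7.2 kcal/mol above the complex of the two partners; C6-C8 measures 2.67 Å (bond order 0.04), O7-C9 measures 2.51 Å (0.07).

Where does the transition state lie? The transition state comes at 39% of the stretch of the path in which the bonds change.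

How high does it stand? The calculation finds a barrier of 14.3 kcal/mol in electronic energy above the complex of the two partners at B3LYP-D3(BJ)/def2-SVP in the gas phase. Beside it stands a barrier of 16.4 kcal/mol in electronic energy above the complex of the two partners at ωB97M-V/def2-TZVP//B3LYP-D3(BJ)/def2-SVP in the gas phase.

How far have the two forming bonds come there? The two forming bonds have made 30% of their change in bond order at the transition state, on average: by that measure (under 40% early, over 60% late) it is early; where it lies on the way, in per cent of the stretch, is another measure. The path has a single stage.

Now look again at C6-C8 and O7-C9. Once 97% of the stretch of the path in which the bonds change lies behind, the electronic energy at B3LYP-D3(BJ)/def2-SVP in the gas phase has come to 21.3 kcal/mol below the complex of the two partners; C6-C8 measures 1.63 Å (bond order 0.89), O7-C9 measures 1.56 Å (0.86).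

From the point at 97% of that stretch the energy has 12.1 kcal/mol yet to fall to the minimum at the product end of the path. The step carries a -33.4 kcal/mol reaction energy in electronic energy between the minima at the two ends of the path at B3LYP-D3(BJ)/def2-SVP in the gas phase. B3LYP-D3(BJ)/def2-SVP puts this step's reaction energy too high: on the same geometries ωB97M-V/def2-TZVP gives -42.0 kcal/mol.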